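Start with what is drawn. The reactant `O=C/[CH:9]=[CH:3]/[C:8](=[O:6])[NH:4]O` is a chain with an aldehyde group at one end and a hydroxamic acid group at the other, joined by a carbon-carbon double bond between C9 and C3. C9 carries the aldehyde group. C3 is bonded to the carbonyl carbon C8, which carries O6 and the nitrogen N4, and N4 in turn bears a hydrogen and a hydroxyl group.

The product `O=C[CH:9]([CH:3]=[C:8]=[O:6])[NH:4]O` has the same atoms in a different arrangement. N4, still with its hydrogen and hydroxyl group, now sits on C9 next to the aldehyde group. C8 has no nitrogen any more and is the middle atom of a ketene unit, doubly bonded to both C3 and O6. Reading the two drawings side by side, N4-C9 forms and N4-C8 breaks. C3-C9 drops to a single bond, and C8-C3 rises to a double bond. The nitrogen group moves from one end of a three-carbon unit to the other, so the reacting atoms N4, C8, C3 and C9 close a ring of four atoms at the transition state.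

That leaves the questions a drawing cannot answer. How high is the barrier for such a shift? Where on the path does the transition state lie? How long are the old and the new bond to nitrogen at the top, and again on the way to the product?

Two conventions before any number appears: unless something else is named, an energy here is an electronic energy at B3LYP-D3(BJ)/def2-SVP in the gas phase, and a barrier is counted from the minimum at the reactant end of the path, and the bond orders are of Wiberg's kind, in the IAO basis.

On the position of the top, the transition state lies at 49% of the stretch of the path in which the bonds change. The thing to look at there is N4, held between the carbon it is leaving and the carbon it is going to: 49% into the stretch of the path in which the bonds change, the electronic energy at B3LYP-D3(BJ)/def2-SVP in the gas phase stands at 61.1 kcal/mol above the minimum at the reactant end of the path; N4-C9 is 1.97 Å long (bond order 0.52), N4-C8 is 1.57 Å long (0.79). By the calculation's own measure, judged by how far the bond changes have come, the transition state is central.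

The cost of reaching this point is a barrier of 61.1 kcal/mol in electronic energy above the minimum at the reactant end of the path at B3LYP-D3(BJ)/def2-SVP in the gas phase. A single-point energy on the same geometries gives a barrier of 62.4 kcal/mol in electronic energy above the minimum at the reactant end of the path at ωB97M-V/def2-TZVP//B3LYP-D3(BJ)/def2-SVP in the gas phase.

As for the way the bond changes are spread over the path, along the path the bonds change in one stage. For each of the two bonds to nitrogen there is a midpoint: N4-C9 is half changed at 49% of the stretch of the path in which the bonds change, and N4-C8 is half changed at 65% of that stretch.

Beyond the top, the place to look is again the pair of distances from N4, now on the product side of the path, where the ketene end is being set free: 74% into the stretch of the path in which the bonds change, the electronic energy at B3LYP-D3(BJ)/def2-SVP in the gas phase stands at 41.6 kcal/mol above the minimum at the reactant end of the path; N4-C9 is 1.53 Å long (bond order 0.92), N4-C8 is 1.83 Å long (0.44).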